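Which bonds have to break, and which have to change, in this reaction: `Clc1cccc([C@H:7]2[CH2:3][C@H:11]3[CH:2]=[CH:8][C@@H:6]2[CH:10]=[CH:1]3)c1>>Clc1cccc([CH:7]=[CH2:3])c1.[cH:11]1[cH:2][cH:8][cH:6][cH:10][cH:1]1`?

As drawn, from left to right, this step is a retro-Diels-Alder loss of an alkene from a bicyclooctadiene to an arene.

The bonds that have to break are two, C11-C3 and C6-C7, and no bond forms between atoms that stand apart in the reactant. C11-C3 joins one bridgehead to the methylene carbon, and C6-C7 joins the other bridgehead to the carbon that bears the aryl group.

Now look at what those two bonds hold together. The reactant has two bridgehead carbons, C11 and C6, each with one hydrogen. Three bridges of two carbons run between them: C2 and C8, joined by a double bond; C1 and C10, joined by a double bond; and C3 and C7, joined by a single bond. C11 is bonded to C3, C2 and C1, and C6 to C7, C8 and C10. Every ring of this skeleton has six atoms. C3 carries two hydrogens. C7 carries one hydrogen and a chlorophenyl group, whose chlorine stands meta to the point of attachment. Each of the four alkene carbons carries one hydrogen. Neither the aryl ring nor its chlorine holds a bond that changes in this step.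

One molecule gives two. C7-C3 rises to a double bond, the new vinyl group of meta-chlorostyrene, in which C7 bears the aryl ring and C3 is a terminal methylene carbon. C11-C2, C11-C1, C8-C6 and C6-C10 gain double-bond character, and C2-C8 and C10-C1, drawn as double bonds in the reactant, join them as bonds of the new benzene ring, six carbons with one hydrogen each.

B3LYP-D3(BJ)/def2-SVP for energies, geometries and harmonic frequencies alike, an ideal gas at 298.15 K and 1 atm; in this class one molecule passes through the saddle point, and barriers count from the reactant at its lowest located minimum.

Added here are the changes in zero-point energy and thermal enthalpy and the entropy term, which is minus the temperature times the change in entropy.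

The barrier goes from 23.6 kcal/mol in electronic energy to 20.7 kcal/mol in free energy: by -2.9 kcal/mol.

By itself the entropy term is -0.7 kcal/mol: on one molecule's way to the saddle point, translation and nearly all rotation stay as they were.

113 reactions counted for the class: a median correction of -3.0 kcal/mol, four in five between -3.4 kcal/mol and -2.7 kcal/mol; here it lies inside that range.

Taking 3.0 kcal/mol off the electronic barrier of each of these reactions gave the one in free energy to within 0.4 kcal/mol in at least four cases in five: the margin to keep.

Here: 23.6 kcal/mol less 3.0 kcal/mol leaves 20.6 kcal/mol, against 20.7 kcal/mol computed: 0.1 kcal/mol apart, inside the margin. B3LYP-D3(BJ)/def2-SVP puts this step's electronic barrier too low: on the same geometries ωB97M-V/def2-TZVP gives 31.8 kcal/mol.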